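I have a ketene and an alkyne here: which atoms join, what sits on them, and what barrier goes with this step?

Let us take it slowly, beginning with what sits on and next to the reacting atoms in the reaction as drawn: `O=[C:2]=[C:1](Cl)Cl.CC(C)(C(=O)C(F)(F)F)[C:4]#[CH:6]>>CC(C)(C(=O)C(F)(F)F)[C:4]1=[CH:6][C:2](=O)[C:1]1(Cl)Cl`. The step drawn here, read from left to right, is a [2+2] cycloaddition of a ketene with an alkyne to a cyclobutenone.

Start with the ketene, `O=[C:2]=[C:1](Cl)Cl`, one atom at a time. Its C1 carries two chlorine atoms and no hydrogen, and it is doubly bonded to C2. C2 is the carbon between C1 and the oxygen, with a double bond to each and no other substituent.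

Now the alkyne, `[CH:6]#[C:4]C(C)(C)C(=O)C(F)(F)F`. Its triple bond joins C4 and C6, and it is a terminal alkyne: C6 carries one hydrogen. C4 carries the only substituent, a carbon with two methyl groups. That carbon is also bonded to a carbonyl carbon, and the carbonyl carbon bears a trifluoromethyl group.

With the atoms named, turn to the bonds. Two bonds form: C1-C4 joins the dichlorinated carbon to the substituted alkyne carbon, and C2-C6 joins the carbon that bears the oxygen to the alkyne carbon that bears the hydrogen. C1-C2 drops to a single bond. C6-C4, a triple bond in the alkyne, is a double bond in the product, `CC(C)(C(=O)C(F)(F)F)[C:4]1=[CH:6][C:2](=O)[C:1]1(Cl)Cl`. That product has a four-membered ring with C1, C2, C6 and C4 as its atoms, in that order.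

The structures are the gas-phase ones throughout, and a solvent model is laid on them in single-point calculations; every barrier is taken from the separated molecules; the barriers told here are electronic energies, all at B3LYP-D3(BJ)/def2-SVP. The barrier of this step is 8.2 kcal/mol in the gas phase, 6.9 kcal/mol in a conductor-like polarizable continuum model of toluene; that makes a shift of -1.3 kcal/mol. Among the steps counted for the class, 102 in all, the same change of medium shifts the barrier by -0.9 kcal/mol in the median, and by -1.5 kcal/mol to -0.2 kcal/mol in eight of ten; this step belongs to those counted and lies within that span. As for a further step of this class, the estimate of the barrier in the conductor-like model of toluene is the value in the gas phase less 0.9 kcal/mol; that estimate has a margin of 0.7 kcal/mol, the farthest that the span runs from its median; the margin speaks of the shift alone and leaves open whether the continuum model is right; the margin of this class is larger than half of its median shift (0.7 kcal/mol against 0.9 kcal/mol): in eight of ten counted steps the barrier shifts the same way, by -1.5 kcal/mol at one end and -0.2 kcal/mol at the other, so the class gives the direction and not the size. Worked through for this step, 8.2 kcal/mol less 0.9 kcal/mol equals 7.3 kcal/mol; the calculation in the conductor-like model of toluene gives 6.9 kcal/mol, and that leaves 0.4 kcal/mol, inside the margin; had nothing been taken off, 1.3 kcal/mol would lie between the two.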